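Look at the drawing first: `c1(ccncc1)[C@H]1C[C@H]1COc1nc(c([c:2]([Cl:5])n1)C)NCc1sc(C)nc1C.C1[NH:3]CCC1>>c1(c(nc(n[c:2]1[NH+:3]1CCCC1)OC[C@H]1[C@@H](c2ccncc2)C1)NCc1sc(nc1C)C)C.[Cl-:5]`. The substrate has a six-membered ring with two nitrogens. C2 in that ring carries Cl5. Next to C2 stand a ring nitrogen and a ring carbon with a methyl group. The pyrrolidine is a five-membered ring with one nitrogen. That nitrogen, N3, carries one hydrogen and no charge. In the product N3 is bonded to C2, keeps its hydrogen and carries a positive charge, and Cl5 stands alone as chloride. Two bonds change: C2-N3 forms and C2-Cl5 breaks.

The change drawn is an attack by a neutral amine at a chlorine-bearing heteroaryl carbon.

How high is the barrier of this step, and is there just one number for it? In which kind of energy is it quoted, and from which zero?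

For this step, the zero is the separated molecules, with gas-phase electronic energy, if nothing else is said. A neural network potential named OrbMol v2 produced both energies and geometries. The step faces a 16.4 kcal/mol barrier, in electronic energy, above the separated molecules. The path began from a single starting conformer.

What does that number become once the vibrations are counted? The treatment of low modes after Grimme gives each vibration an entropy between that of a harmonic oscillator and that of a free rotor, the softer the vibration the closer to the rotor, while zero-point energy and enthalpy stay harmonic. The barrier from the separate molecules grows by 15.2 kcal/mol when free energy (298 K, 1 atm, low modes treated after Grimme) takes the place of electronic energy. The step then faces a 31.6 kcal/mol barrier, in free energy, above the separated molecules.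

Two molecules have to meet here. From where is the barrier counted: from the two apart, or from the two once they have paired up? From the complex of the two partners the electronic barrier is 11.1 kcal/mol higher than from the separated molecules. The step then shows a 27.5 kcal/mol barrier, in electronic energy, above the complex of both partners. Beside it stands a 29.1 kcal/mol barrier, in free energy, above the complex of the two partners.

This step has a reaction energy of 12.2 kcal/mol, in electronic energy, from the first minimum to the last, with the products together as an ion pair (the zero here is the complex, not the isolated molecules). The potential aims to copy ωB97M-V with def2-TZVPD. A shift fitted to DFT on steps of this kind lowered the energy of the saddle point by three tenths of a kcal/mol. The drawing leaves out a hydrogen bond from a hydrogen on nitrogen of the pyrrolidine to a ring nitrogen of the substrate, present at the end.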